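How high is the barrier when three partners have to meet in one step? We put it on the board as drawn: `C[C@H]([C@H](NC(=O)c1ccc(C#CC#CC2CC2)cc1O)C(=O)NO)[OH:4].CC(C)[C:5](=O)[n+:9]1ccc(N2CCCC2)cc1.C[C:6](=O)[O-:8]>>CC(C)[C:5](=O)[O:4][C@H](C)[C@H](NC(=O)c1ccc(C#CC#CC2CC2)cc1O)C(=O)NO.C[C:6](=O)[OH:8].c1c[n:9]ccc1N1CCCC1`

In kind, the step is an acyl transfer from an acyl pyridinium ion to an alcohol, with a carboxylate taking the proton.

Let us read the left-hand side slowly. The substrate offers O4 with its H4, on a carbon that bears a methyl group and stands next to the carbon carrying the amide nitrogen. The molecule has a phenol hydroxyl and a hydroxyl on nitrogen as well, and as drawn neither of them reacts. The isobutyryl pyrrolidinopyridinium offers C5, a carbonyl carbon with an isopropyl group on it, bonded to the ring nitrogen N9, which carries the formal positive charge. The acetate brings O8 with the formal negative charge.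

Now we compare the right-hand side. O4-C5 forms, H4-O8 forms, C5-N9 breaks, and O4-H4 breaks. That gives us the ester, acetic acid and the neutral pyridine with its pyrrolidine ring.

Two atoms sit at the centre of our questions, C5 and H4. At C5, is the incoming oxygen bonded more strongly than the outgoing nitrogen, or is it the reverse? At H4, which oxygen has the stronger hold, O4 or O8? And what do we find between C6 and O8?

GFN2-xTB gave the Wiberg bond orders.

The optimised structure has 1.79 Å for O4-C5 and 1.22 Å for H4-O8 and 1.55 Å for C5-N9 and 1.20 Å for O4-H4 at the saddle point. What do the two breaking bonds measure on the left of the arrow? In the reactant we read C5-N9 at 1.47 Å at the reactant end of the path and O4-H4 at 0.99 Å at the reactant end. For the two new bonds, the product gives O4-C5 at 1.37 Å at the product end and H4-O8 at 0.99 Å at the product end.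

Lengths alone leave our questions open, and we turn to the bond orders. Around C5 we read O4-C5 with a bond order of 0.44 in the transition state and C5-N9 with a bond order of 0.78. Around H4 we read H4-O8 with a bond order of 0.41 and O4-H4 with a bond order of 0.40. The acetate's other partner of O8 is C6, and here we find C6-O8 with a bond order of 1.38.

Now for the height we asked about at the start.

A neural network potential named OrbMol v2 supplied both energies and geometries. The potential mimics ωB97M-V with def2-TZVPD. A small network trained on similar steps at the potential's target DFT level corrected the electronic energies.

Energies are gas-phase electronic energy, counted from the starting minimum; in that minimum the molecules form one complex.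

For this step the calculation finds an activation barrier of 10.3 kcal/mol. And where does the step finish? The products come out with a reaction energy of -3.7 kcal/mol between the two end minima, with the products still together as one complex. The start is one located arrangement of the partners, in one conformer, which need not be the lowest. Zero-point energy is not part of the electronic energies, and a hydrogen moves in this step. The drawing leaves out a hydrogen bond from a hydroxyl hydrogen that stays on its atom to an oxygen (one bond from C6), present at all three points. The drawing leaves out a hydrogen bond from a hydrogen on nitrogen that stays on its atom to an oxygen (one bond from C6), present at all three points. The path ends with the pyridine off the carbon, and a shallow adduct in between cannot be ruled out at the reference level.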